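Which bonds have to be made and broken here, and between which labelled atoms? Read them off the reaction as drawn: `N#Cc1ccc(/[CH:8]=[CH:9]\[O:7][CH2:1][C:2]#[CH:3])cc1>>N#Cc1ccc([C@H:8]([CH:3]=[C:2]=[CH2:1])[CH:9]=[O:7])cc1`. As drawn, from left to right, this step is a propargyl Claisen-type [3,3]-sigmatropic rearrangement to an allene.

The bond to be made is C8-C3, and the bond to be broken is O7-C1. Where do those atoms sit in the reactant? You are looking at an enol ether: O7 links the alkene carbon C9 to the methylene carbon C1. C9 is double-bonded to C8, and C8 carries one hydrogen and a benzene ring. That ring has a cyano group para to C8, and the cyano group stands outside the list of changing bonds. Across C8-C9, the benzene ring and O7 are drawn on the same side. From C1 the chain runs on to C2, which is triple-bonded to the terminal carbon C3, and C3 carries one hydrogen.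

Now walk along the chain C8, C9, O7, C1, C2, C3. What happens to the bonds between the two that change outright? C9-O7 rises to a double bond, C8-C9 drops to a single bond, C1-C2 rises to a double bond, and C2-C3 drops to a double bond. At the saddle point these reacting atoms form a ring of six atoms.

What is new in the product? C8 is a stereocentre, drawn with one configuration, and it bears its hydrogen, the benzene ring, an aldehyde carbon and an allene carbon.

Gas phase, electronic energies, barriers from the reactant at its lowest located minimum; the geometries come from B3LYP-D3(BJ)/def2-SVP. This step's barrier is 28.2 kcal/mol at B3LYP-D3(BJ)/def2-SVP and 27.1 kcal/mol at B3LYP-D3(BJ)/def2-TZVP: it moves by -1.1 kcal/mol. That move has a median of -1.1 kcal/mol in its class (177 steps computed alike) and runs from -1.8 kcal/mol to +0.1 kcal/mol in eight of ten: this step lies inside that span. Add the class's median to a barrier at B3LYP-D3(BJ)/def2-SVP: in eight of ten or more of these steps the sum lay within 1.2 kcal/mol of the barrier at B3LYP-D3(BJ)/def2-TZVP; on a next step of the class allow for as much. For this step too the sum came within the allowance: 27.1 kcal/mol, 0.0 kcal/mol from its barrier at B3LYP-D3(BJ)/def2-TZVP; with nothing added the two barriers lie 1.1 kcal/mol apart; this step is itself among the 177 steps counted.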